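Which bonds have to be made and broken in this step? You can read them by their labels in `C[C:1][N:3](C)C.C1CC1[SiH3:4]>>C[C@@H:1]([N:3](C)C)[SiH2:4]C1CC1`. As drawn, from left to right, this step is an insertion of a singlet carbene into the Si-H bond of a hydrosilane. C1-Si4 forms, C1-H4 forms, and Si4-H4 breaks, which gives you two new bonds and one lost bond. What stands on the left? You have two molecules there. One is the carbene `C[C:1][N:3](C)C`, and its carbene carbon is C1. The dimethylamino group stands directly on that carbon, with N3 as its nitrogen. The other is cyclopropylsilane, `[SiH3:4]C1CC1`, whose silicon is Si4. Three hydrogens sit on Si4, and H4 is one of them. What stands on the right? You have one molecule, `C[C@H:1]([SiH2:4]C1CC1)[N:3](C)C`. In it, C1 is a stereocentre with four different groups, and the drawing gives it one defined configuration. Si4 carries two hydrogens on this side, and the former H4 is now on C1. The level is B3LYP-D3(BJ)/def2-SVP in the gas phase, for geometries and harmonic frequencies too; in this class two molecules become one; a reaction energy here is the product side's energy less the reactant side's, taken between the separate, relaxed molecules of the two sides; ideal gases, 1 atm for each species, 298.15 K: so the free energies are defined; the entropy term is the step's change of entropy times minus the temperature, and entropy that is lost gives that term a plus sign. The correction of this step is +16.5 kcal/mol: its reaction energy is -55.5 kcal/mol in electronic energy and -39.0 kcal/mol in free energy. +12.4 kcal/mol is the entropy term by itself: two freely moving molecules have become one, which trades translation and rotation for vibration; zero-point energy and thermal enthalpy make up the other +4.1 kcal/mol of the correction. Over all 30,148 computed steps in which two molecules become one, whatever their class, none larger than 28 non-hydrogen atoms, the corrections have their median at +18.1 kcal/mol; +16.0 kcal/mol to +19.8 kcal/mol holds four in five; without a class to go by, the rule by the count of molecules gives the estimate: the electronic reaction energy plus 18.1 kcal/mol, with a margin of 2.1 kcal/mol. The margin is too narrow for some kinds of joining, though, whose correction is only about 15 kcal/mol. The 41 steps counted for this class have their median correction at +16.6 kcal/mol, and four in five of the corrections lie between +15.4 kcal/mol and +18.3 kcal/mol; this step lies inside that range. With the class known, add 16.6 kcal/mol to a further step's electronic reaction energy to get the one in free energy, with a margin of 1.7 kcal/mol (how far that range reaches from its median: at least four in five of the counted steps stay within that margin); what the margin covers is the correction's spread, not the error of a reaction energy. For this step the estimate by the count of molecules is -37.4 kcal/mol, the computed value -39.0 kcal/mol: 1.6 kcal/mol away, inside the count's margin of 2.1 kcal/mol. By the class's rule the estimate is -55.5 kcal/mol plus 16.6 kcal/mol, or -38.9 kcal/mol: a gap of 0.1 kcal/mol to the computed -39.0 kcal/mol, inside that rule's margin of 1.7 kcal/mol; of the two the class's rule lands nearer.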